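`Br[c:2]1o[cH:3][cH:6][cH:7]1.C[N:1]=[O:8]`

One position changes in this series, and it is C2 of the five-membered ring. The groups tried there are bromo in `Brc1ccco1`, methylthio in `CSc1ccco1`, methoxy in `COc1ccco1`, chloro in `Clc1ccco1`, ethyl in `CCc1ccco1` and acetamido in `CC(=O)Nc1ccco1`. Each of them meets the same second reactant, `CN=O`.

What has to be known before anything else is what actually happens to the atoms. The bromo member can stand as the drawing for all six: `Br[c:2]1o[cH:3][cH:6][cH:7]1.C[N:1]=[O:8]>>C[N:1]1[C@@H:3]2O[C@@:2](Br)([CH:7]=[CH:6]2)[O:8]1`. Two bonds form, C3-N1 and C2-O8. C6-C7 rises to a double bond. C3-C6 drops to a single bond, and so does C7-C2. N1-O8 drops to a single bond as well. In every member the reacting atoms form a ring of six atoms.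

Where, then, does the difference sit? The varied group stands directly on C2, one of the two carbons that take a new bond. The other carbon, C3, bears a hydrogen in all six members. The drawings also sort the groups by the atom that joins them to C2. Bromo and chloro are halogens attached directly. Methoxy and methylthio each attach through a chalcogen that carries a methyl group, oxygen in one and sulfur in the other. Acetamido attaches through nitrogen, and ethyl through carbon.

The drawings hold no energies, so three questions stay open. How high are the barriers? How far have the new bonds come at the transition state? Which other quantity changes from member to member along with the barrier?

Heights need a convention, and here it is this: energies are given in electronic energy at ωB97M-V/def2-TZVP//B3LYP-D3(BJ)/def2-SVP in the gas phase, unless something else is named, and a barrier is counted from the separated molecules. How high do the barriers stand, then? The lowest barrier in electronic energy above the separated molecules at ωB97M-V/def2-TZVP//B3LYP-D3(BJ)/def2-SVP in the gas phase in the series is 11.4 kcal/mol, for the methoxy member. The highest barriers in electronic energy above the separated molecules at ωB97M-V/def2-TZVP//B3LYP-D3(BJ)/def2-SVP in the gas phase in the series are about the same: 18.7 kcal/mol for the bromo member and 18.4 kcal/mol for the chloro member. That leaves three members to place. Next comes a barrier for the acetamido member of 12.9 kcal/mol in electronic energy above the separated molecules at ωB97M-V/def2-TZVP//B3LYP-D3(BJ)/def2-SVP in the gas phase. Then comes a barrier for the methylthio member of 15.2 kcal/mol in electronic energy above the separated molecules at ωB97M-V/def2-TZVP//B3LYP-D3(BJ)/def2-SVP in the gas phase. The remaining member has a barrier for the ethyl member of 16.2 kcal/mol in electronic energy above the separated molecules at ωB97M-V/def2-TZVP//B3LYP-D3(BJ)/def2-SVP in the gas phase. How wide is the spread? The calculation finds a range of 7.3 kcal/mol between the lowest and the highest value of the barrier in electronic energy above the separated molecules at ωB97M-V/def2-TZVP//B3LYP-D3(BJ)/def2-SVP in the gas phase in the series. A second energy for the same structures comes with a range of 9.0 kcal/mol between the lowest and the highest value of the barrier in electronic energy above the separated molecules at B3LYP-D3(BJ)/def2-SVP in the gas phase in the series.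

A barrier alone says nothing about the structure at its top, so the geometry has to be examined next. One term needs pinning down beforehand: by bond order is meant the Wiberg bond order in the IAO basis, by charge the IAO charge, at B3LYP-D3(BJ)/def2-SVP. Where on the path does the saddle point stand? In the calculation, the transition state is central in all six members.

What length does C3-N1 have there? The optimised structures have C3-N1 at 1.62 Å at the transition state of the methylthio member, C3-N1 at 1.64 Å at the transition state of the acetamido member and C3-N1 at 1.65 Å at the transition state of the bromo member. The other three members have C3-N1 at 1.66 Å at the transition state of the chloro member, C3-N1 at 1.68 Å at the transition state of the ethyl member and C3-N1 at 1.74 Å at the transition state of the methoxy member.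

Which of the two new bonds has come further? Two members with a group joined through a heteroatom can serve as a test. At the transition state of the methoxy member, C2-O8 is less advanced than C3-N1. Likewise, C3-N1 is further along than C2-O8 at the transition state of the acetamido member.

The bond at the carbon that carries the group still needs its own values for all six. Set side by side, they run in rising order of the length of C2-O8 at the transition state: the bromo member, 2.06 Å, and the ethyl member, 2.07 Å, and the chloro member, 2.08 Å, and the methylthio member, 2.09 Å, about the same; the acetamido member, 2.13 Å; the methoxy member, 2.21 Å. Does the C2-O8 distance at the transition state go along with the barrier?

Among the six members, in every pair that differs in both, the lower barrier in electronic energy above the separated molecules at ωB97M-V/def2-TZVP//B3LYP-D3(BJ)/def2-SVP in the gas phase goes with the longer C2-O8 distance at the transition state; in four further pairs the barrier differs though that distance does not.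

Now the charges at the transition state. O8 is the atom of the second reactant that takes the bond to C2, and its charge needs checking across the members: in rising order of the charge on O8 at the transition state: the acetamido member, -0.45 e, and the methoxy member, -0.45 e, and the methylthio member, -0.44 e, about the same; the ethyl member, -0.41 e, and the bromo member, -0.39 e, and the chloro member, -0.39 e, about the same. C2, the atom that bears the group, gets the check too: in rising order of the charge on C2 at the transition state: the methylthio member, 0.15 e; the bromo member, 0.18 e; the chloro member, 0.23 e; the ethyl member, 0.30 e; the acetamido member, 0.37 e; the methoxy member, 0.46 e. Does the charge on C2 at the transition state go along with the barrier?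

Among the six members, in eleven of the thirteen pairs that differ in both, the lower barrier in electronic energy above the separated molecules at ωB97M-V/def2-TZVP//B3LYP-D3(BJ)/def2-SVP in the gas phase goes with the more positive charge on C2 at the transition state, in the other two with the less positive.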